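Student: What does the transition state of this double hydrogen transfer look like, and how high is the barrier?

Let us begin with what the forecaster could see, and what not. It had the drawn structures, the list of bonds that change, and the level and medium of the calculation. It had no computed length, no bond order and no energy.

The structures are these. The reactants are `O=[C:9]=[CH2:6]` and `CC(O)[CH:3]=[CH2:4]`, and the products are `O=[CH:9][CH3:6]` and `CC(O)[C:3]#[CH:4]`. In the reactants H3 sits on C3 and H4 sits on C4. In the products the former H3 sits on C9 and the former H4 sits on C6. C3-H3 breaks and C4-H4 breaks, while C9-H3 forms and C6-H4 forms. The reacting atoms, four carbons and two hydrogens, make a ring of six atoms at the transition state.

Now the forecast. The forecaster reasoned that saturating the carbon-carbon double bond of the first reactant would release energy. It thought that taking two hydrogens from an alkene would cost a greater amount than that. From this balance it expected a late transition state. The forecaster argued that loosening two strong carbon-hydrogen bonds at once in a rigid ring should be costly. It judged that the hydroxyl-bearing substituent would give no help, and it thought that C9 would accept H3 readily enough to ease the cost somewhat. For the lengths, the forecaster expected both breaking bonds to be clearly stretched. It guessed that C3-H3 would be the longer of the two, since it thought the bond to C9 would form more eagerly.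

Bond orders (Wiberg, IAO basis) and IAO charges are ours, at B3LYP-D3(BJ)/def2-SVP on the geometries of the RGD1 data set. The saddle point and the energies are that set's own: electronic energies at B3LYP-D3/TZVP in the gas phase, each side as the set optimised it, each molecule on its own. The set assigned the saddle point to this reaction with a trained classifier, and it reports no path followed from it at a DFT level.

We take the breaking bonds one at a time. The optimised saddle point has C4-H4 measuring 1.58 Å at the transition state. On this bond, the forecast of 1.40 Å for C4-H4 is 0.18 Å shorter than the calculated value. Its neighbour in the ring appears as C3-H3 measuring 1.25 Å. The forecast of 1.48 Å for C3-H3 is 0.23 Å longer than the calculated value. The guess that C3-H3 would be the longer of the two breaking bonds does not hold.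

The two forming bonds complete the ring: C6-H4 at the transition state, 1.25 Å, is shorter than C9-H3, 1.51 Å. The bond orders speak to the same pairs of atoms. Among the breaking bonds, the bond order of C3-H3 at the transition state, 0.59, is larger than that of C4-H4, 0.30, and among the forming ones, the bond order of C9-H3 at the transition state, 0.32, is smaller than that of C6-H4, 0.64.

How far has each hydrogen's pair of bonds come? For H4, C4-H4 has made 68% of its change in bond order at the transition state, and C6-H4 has made 68% of its change in bond order. For H3, C3-H3 has made 37% of its change in bond order, and C9-H3 has made 36% of its change in bond order. Over all four, on average the four forming and breaking bonds stand at 52% of their change in bond order. As to where the saddle point stands between the two sides, the blind forecast that the transition state would be late does not hold: the transition state is central.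

The energies remain. Between reactants and products the calculation finds a 17.7 kcal/mol reaction energy. For the way back there is a reverse barrier of 48.4 kcal/mol above the separate products. In the forward direction the computed result is a barrier above the separate reactants that comes to 66.0 kcal/mol. Against that number, the blind forecast of 52.0 kcal/mol for the barrier lies 14.0 kcal/mol under the calculated value.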